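You ask: what do these two computed steps do to the small ring of the molecule, bond by bond, and how high is each barrier?

Let us begin with the first structure as drawn, `CN(N)C1(C)CC1=O`, and give the atoms that take part their labels: `C[N:9]([C:2]1(C)[C:6](=O)[CH2:4]1)[NH2:5]`. The drawing shows a ring of three carbon atoms. Its members are C2, C6 and C4. C6 is the carbonyl carbon, C4 is a methylene carbon, and C2 carries a methyl group and the nitrogen N9. N9 in turn bears a methyl group of its own and the amino nitrogen N5. Reading along the bonds, C6, C2, N9 and N5 are bonded one to the next, and C6 and N5 are the two ends of this row and have no bond to each other. What does the opening step change among these four? In step 1 C6-N5 forms and C6-C2 and N5-N9 break.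

The molecule this gives is `C/N=C(\C)CC(N)=O`, with labels `C/[N:9]=[C:2](\C)[CH2:4][C:6](=O)[NH2:5]`. Read off it what is different. The small ring has opened. In the open chain C4 stands between C2 and C6. C6 keeps its oxygen and now bears the amino nitrogen N5: an amide group. In this product N9 has two neighbours, its methyl group and C2. C2-N9 rises to a double bond.

Between these two drawings stands the saddle point. There the reacting atoms form a ring of four atoms: C6, C2, N9 and N5. How long are the changing bonds in that picture? The optimised structure has C6-C2 at 1.69 Å and N5-N9 at 1.76 Å and C6-N5 at 1.58 Å at the saddle point of step 1. And how much bonding is there in each of them? A word on terms: by bond order is meant the Wiberg bond order in the IAO basis, by charge the IAO charge, at B3LYP-D3(BJ)/def2-SVP on the data set's geometries. The calculation finds C6-C2 with a bond order of 0.60 at the saddle point of step 1, N5-N9 with a bond order of 0.68 and C6-N5 with a bond order of 0.77. The fourth side of the ring appears as C2-N9 with a bond order of 1.10.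

Now to your question on the height of the barrier, which needs its conventions spelled out. What is given here are electronic energies, without zero-point or thermal corrections, at B3LYP-D3/TZVP in the gas phase, and a barrier counts from the molecule before its step, optimised on its own. Bond orders and charges are ours, at B3LYP-D3(BJ)/def2-SVP on the RGD1 data set's geometries; the energies, at B3LYP-D3/TZVP, are the set's own; it tied each saddle point to its reaction by a trained classifier and reports no path followed from any of them at a DFT level. The data set lists step 1 in the opposite direction: there the side told here as the reactant is listed as the product, and the barrier told here is counted from the data set's own energies of the saddle point and of that side. With that said, the computed energies give a barrier of 39.0 kcal/mol for step 1. Between the two sides the calculation has a reaction energy of -72.7 kcal/mol for step 1. The way back meets a reverse barrier of 111.7 kcal/mol for step 1.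

A note on the labels is due here. An atom keeps its label through the whole chain. Among like atoms of a molecule, which one carries a label on is our convention, no finding.

Look once more at the labelled drawing of the open-chain molecule, `C/[N:9]=[C:2](\C)[CH2:4][C:6](=O)[NH2:5]`. This time the row to read is C6, C4, C2 and N9, each bonded to the next, and C6 and N9 are the two ends of the row, with no bond to each other. What does the second step change here? In step 2 C6-N9 forms and C4-C6 breaks.

That gives `C=C(C)N(C)C(N)=O`, with labels `C[N:9]([C:6](=O)[NH2:5])[C:2](C)=[CH2:4]`. Again, read the drawing. The carbonyl carbon C6 now sits between two nitrogens, N5 and N9. N9 has three neighbours: its methyl group, C6 and C2. C4 is now a terminal methylene carbon whose only carbon neighbour is C2. C4-C2 rises to a double bond. C2-N9 drops to a single bond. Neither drawing of this step contains a ring.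

At the saddle point of the second step the reacting atoms form a ring of four atoms: C6, N9, C2 and C4. How long are the two changing bonds there? The geometry shows C6-N9 at 1.57 Å and C4-C6 at 2.05 Å at the saddle point of step 2. In bond orders this picture has C6-N9 with a bond order of 0.73 and C4-C6 with a bond order of 0.46. The two bonds that change only their order come out as C4-C2 with a bond order of 1.17 and C2-N9 with a bond order of 1.59. For the height you asked about, the calculation arrives at a barrier of 56.8 kcal/mol for step 2. Its two sides are set apart by a reaction energy of 2.0 kcal/mol for step 2. The way back meets a reverse barrier of 54.8 kcal/mol for step 2.

From the first structure to the last, by the labels: C6-N5 and C6-N9 are there at the end and were not at the start; C6-C2, N5-N9 and C4-C6 were there at the start and are not at the end.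

With the last structure reached, what does the energy profile look like as a whole? No number here says that a molecule would take this road. Each step stands in the data set as an entry of its own, and we have laid them end to end: one entry's product is the next entry's reactant, and its energies in the two entries agree within 0.05 kcal/mol. On that footing we find the product of step 1 lying 72.7 kcal/mol below the starting molecule. On the barriers: judged by electronic energy, step 2 is the slowest step of this chain: its barrier, 56.8 kcal/mol, is the largest, and it is also the largest rise to any later saddle point. The slowest step of this chain is not its highest point: step 2 has the largest barrier, and the highest point is the saddle point of step 1. For the top of this road: no point of this chain lies higher than the saddle point of step 1, 39.0 kcal/mol above the starting molecule. For the last structure: this chain ends 70.7 kcal/mol below the starting molecule. For the saddle point of the second step, term by term: the product of step 1 lies 72.7 kcal/mol below the starting molecule; step 2's barrier is 56.8 kcal/mol; so its saddle point lies 15.9 kcal/mol below the starting molecule.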